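`CC(C)[N-:6]/[N+:4](C)=[N:3]/C.C[CH:9]=[CH2:1]`

The ring in which the bonds change holds five atoms at the saddle point, N3, N4 and N6 from the one molecule, C9 and C1 from the other, in `CC(C)[N-:6]/[N+:4](C)=[N:3]/C.C[CH:9]=[CH2:1]>>CC(C)[N:6]1[N:4](C)[N:3](C)[C@H:9](C)[CH2:1]1`. As drawn, from left to right, this step is a 1,3-dipolar cycloaddition of an azimine to an alkene.

What has to be known before any number can mean something? To begin with, which bonds are at stake, and the drawing answers that. N3-C9 forms and ties N3 to the carbon that carries the methyl group; N6-C1 forms and ties N6, which carries the isopropyl group, to the methylene end. C9-C1 drops to a single bond, and N3-N4 drops to a single bond. The drawn product is a five-membered ring of three nitrogens and two carbons, with single bonds all round it, and the formal charges on N4 and N6 of the reactant are gone. The transition state is exo.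

Where was this geometry found? The saddle point and the minima on both sides were optimised at B3LYP-D3(BJ)/def2-SVP. Two further levels stand beside it, M06-2X/6-311+G(d,p) and M06-2X/def2-TZVP, each a single point on those geometries. Each number here names its level, and a sceptic has two questions to put to them. What does each single point do to the barrier? And what does the barrier come to at each level?

Energies are given in electronic energy at B3LYP-D3(BJ)/def2-SVP in the gas phase and a barrier is counted from the separated molecules, unless something else is named. Take the differences to begin with. With B3LYP-D3(BJ)/def2-SVP as the reference, M06-2X/6-311+G(d,p)//B3LYP-D3(BJ)/def2-SVP gives a barrier, counted from the separated molecules, that is 1.9 kcal/mol higher, in electronic energy in the gas phase. Does the second single point give the same answer? With B3LYP-D3(BJ)/def2-SVP as the reference, M06-2X/def2-TZVP//B3LYP-D3(BJ)/def2-SVP gives a barrier, counted from the separated molecules, that is 4.3 kcal/mol higher, in electronic energy in the gas phase.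

Those are differences, and the barriers themselves are still open. As the reference, the calculation has a 13.1 kcal/mol barrier in electronic energy above the separated molecules at B3LYP-D3(BJ)/def2-SVP in the gas phase. The first single point brings a 15.0 kcal/mol barrier in electronic energy above the separated molecules at M06-2X/6-311+G(d,p)//B3LYP-D3(BJ)/def2-SVP in the gas phase. The second single point brings a 17.4 kcal/mol barrier in electronic energy above the separated molecules at M06-2X/def2-TZVP//B3LYP-D3(BJ)/def2-SVP in the gas phase.

One question remains: how far apart do the two ends of the step lie? The reference answer is a reaction energy of -33.2 kcal/mol in electronic energy between the separate, relaxed molecules of the two sides at B3LYP-D3(BJ)/def2-SVP in the gas phase. The first single point brings a reaction energy of -37.0 kcal/mol in electronic energy between the separate, relaxed molecules of the two sides at M06-2X/6-311+G(d,p)//B3LYP-D3(BJ)/def2-SVP in the gas phase. The second single point brings a reaction energy of -34.3 kcal/mol in electronic energy between the separate, relaxed molecules of the two sides at M06-2X/def2-TZVP//B3LYP-D3(BJ)/def2-SVP in the gas phase.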